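`C=[CH:3][N:7](N)[C:5](C)=[O:9]`

Three groups sit on N7 of the reactant, a hydrazide: the amino group, which makes N7 one end of a nitrogen-nitrogen single bond; the vinyl group, attached through its alkene carbon C3; and the acetyl group, attached through C5. C3 bears one hydrogen and is double-bonded to a methylene end, while C5 bears a methyl group and is double-bonded to the oxygen O9, which has no other bond. The reaction as drawn is `C=[CH:3][N:7](N)[C:5](C)=[O:9]>>C=[CH:3][O:9]/[C:5](C)=[N:7]/N`. The bonds that change in this step: a carbon-oxygen bond forms, a carbon-nitrogen bond breaks, a carbon-nitrogen single bond becomes a double bond and a carbon-oxygen double bond becomes a single bond; the members of its class, steps that start from one molecule, drawn from two public data sets and recomputed here, share this pattern. In the steps of one class the same bonds change and the same ones share an atom; the members have at most 10 non-hydrogen atoms. The reacting atoms are C3, N7, C5 and O9, and along the chain of bonds in the reactant, N7 and C5 lie between C3 and O9. The vinyl group changes its point of attachment: N7-C3 breaks and C3-O9 forms. N7-C5 rises to a double bond, and C5-O9 drops to a single bond. At the saddle point the reacting atoms form a ring of four atoms. Reactant and product are isomers, and neither is drawn with a formal charge. In the product, O9 links the vinyl group to C5, and N7 now bears two groups, C5 through the new double bond and the amino group. Counted from the minimum at the reactant end of the path: electronic energies, gas phase, geometries from B3LYP-D3(BJ)/def2-SVP throughout. At M06-2X/def2-TZVP this step's barrier is 62.7 kcal/mol, at ωB97M-V/def2-TZVP 60.3 kcal/mol: a move by -2.4 kcal/mol. Of its class 122 steps are computed alike: for them that move has a median of -2.3 kcal/mol, and eight of ten lie between -3.6 kcal/mol and -1.6 kcal/mol: this step lies inside that span. The barrier at ωB97M-V/def2-TZVP of a next step computed alike is estimated by its barrier at M06-2X/def2-TZVP with the class's median added, give or take 1.3 kcal/mol: in the class itself that held for eight of ten or more of the steps. If nothing is added, this step's barrier at M06-2X/def2-TZVP is 2.4 kcal/mol off the one at ωB97M-V/def2-TZVP; the sum with the median, 60.4 kcal/mol, is 0.1 kcal/mol off, within the allowance. This step belongs to the 122 steps counted.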